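Look at the drawing with me and ask what sits on the reacting atoms: `c1c(cc(c(c1)O)O)/C=C/C(O[C@@H]1C[C:1]2O[C@@H]([C@@H](O2)[C@@H]1O)COC(/C=C/c1cc(c(O)cc1)O)=O)=O.N#C[CH:8]=[CH2:3]>>O(C[C@@H]1[C@@H]2[C@@H]([C@@H](C[C@:1]([CH2:3][CH:8]C#N)(O1)O2)OC(=O)/C=C/c1cc(c(cc1)O)O)O)C(=O)/C=C/c1cc(c(O)cc1)O`. In the substrate, C1 is a ring carbon with an unpaired electron and no hydrogen, and it carries two ring oxygens and has a methylene group next to it. C3 is the bare methylene end of the acrylonitrile, and its neighbour C8 carries the cyano group and one hydrogen. What has to change? C1-C3 forms as a new bond, and C3-C8 becomes single. As drawn, the step is an addition of a carbon radical to an alkene bearing an acceptor group.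

What would you expect from these structures? The forecaster reasoned that the two ring oxygens would raise the energy of the singly occupied orbital. It thought the radical would therefore donate strongly into the acceptor orbital of the alkene. The forecaster assumed that the cage would keep C1 pyramidal, and it reasoned that reaching the tetrahedral product would then cost almost nothing. Both factors should favour an early and strongly exothermic transition state. The forecaster argued that free energy should add a penalty to the electronic barrier because the transition state would be more ordered. An early transition state should also leave the forming bond long.

What does the saddle point look like? The calculation shows C1-C3 of length 2.34 Å in the transition structure, set against a C1-C3 distance of 1.53 Å at the path's end. The blind forecast of 2.33 Å for C1-C3 in the transition state lay 0.01 Å too short. And the alkene bond? Side by side, the pictures show a C3-C8 separation of 1.33 Å at the path's start, a C3-C8 distance of 1.35 Å at the saddle and a C3-C8 distance of 1.49 Å in the path's last minimum.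

How high is the climb? The neural network potential OrbMol v2 yielded structures and energies. Barriers count from the partners' complex, as gas-phase free energy (298 K and 1 atm, low modes after Grimme). This step comes with a barrier that comes to 4.9 kcal/mol. The blind guess of 6.5 kcal/mol for the barrier came out 1.6 kcal/mol too high. And where does the step finish? The calculation puts it at a -30.3 kcal/mol reaction energy from start to end of the path. The start is one located arrangement of the partners, in one conformer, which need not be the lowest. The potential mimics ωB97M-V/def2-TZVPD.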